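`CCC/[C:8](C)=[S+:1]/[O-:4].C[C:5]#[C:9]C(F)F`

You asked me this after class: when the group on C9 of the alkyne is swapped, what else changes along with the barrier?

Let me sharpen that into one question: as a single group goes from member to member, which quantity, at the transition state or at the end of the path, moves along with the height of the climb?

We start with what all four members share, and the difluoromethyl case can serve as our drawing: `CCC/[C:8](C)=[S+:1]/[O-:4].C[C:5]#[C:9]C(F)F>>CCC[C@@:8]1(C)[S:1][O:4][C:5](C)=[C:9]1C(F)F`. One partner is `CCC/[C:8](C)=[S+:1]/[O-:4]`. Its C8 carries a methyl group and a propyl chain and is doubly bonded to a positively charged S1, and S1 in turn bears a negatively charged O4. This partner is the same in every member. The other partner, here `C[C:5]#[C:9]C(F)F`, has a triple bond between C5 and C9, with a methyl group on C5 and the varied group on C9.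

Now look at the ends. C8 and O4 are the two ends of a chain of three atoms, and C5 and C9 are the two ends of the triple bond. Two new bonds form, C8-C9 and O4-C5, and no atom leaves either partner. At the transition state the reacting atoms form a ring of five atoms: C8, S1, O4, C5 and C9. In the product, `CCC[C@@:8]1(C)[S:1][O:4][C:5](C)=[C:9]1C(F)F`, C5 and C9 are drawn with a double bond between them, C8-S1 drops to a single bond, and S1 and O4 carry no formal charge. All four members join their atoms in this same way, with O4 going to the carbon that bears the methyl group and C8 going to the carbon that bears the varied group.

What differs, then? Only the group on C9, which stands directly on one atom of the new bond to C8. In each member it is attached through a carbon atom, and what that carbon carries is what we must compare. In the difluoromethyl member, `CC#CC(F)F`, it carries two fluorine atoms and a hydrogen. In the trifluoromethyl member, `CC#CC(F)(F)F`, it carries three fluorine atoms. In the oxazol-2-yl member, `CC#Cc1ncco1`, it is a ring carbon lying between the ring nitrogen and the ring oxygen. In the ethyl member, `CC#CCC`, it carries two hydrogens and a methyl group. That gives three members whose attached carbon is bonded to atoms other than carbon and hydrogen, and one member whose attached carbon has only those two kinds of neighbour.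

So how high is the climb in each? Energies in what comes now work like this: barriers are counted from the complex of the two partners; unless something else is named they are given in electronic energy, in the gas phase, at ωB97M-V/def2-TZVP//B3LYP-D3(BJ)/def2-SVP. Begin with the pair that differs by one fluorine atom on the carbon attached to C9. For this pair, the barrier in electronic energy above the complex of the two partners at ωB97M-V/def2-TZVP//B3LYP-D3(BJ)/def2-SVP in the gas phase for the trifluoromethyl member, 27.1 kcal/mol, is lower than that for the difluoromethyl member, 28.2 kcal/mol. Now take the remaining pair, with its ring on one side and its plain chain on the other: the barrier in electronic energy above the complex of the two partners at ωB97M-V/def2-TZVP//B3LYP-D3(BJ)/def2-SVP in the gas phase for the ethyl member, 30.6 kcal/mol, is higher than that for the oxazol-2-yl member, 28.1 kcal/mol. Across all four, the calculation spans a range of 3.5 kcal/mol between the lowest and the highest value of the barrier in electronic energy above the complex of the two partners at ωB97M-V/def2-TZVP//B3LYP-D3(BJ)/def2-SVP in the gas phase in the series.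

Next, look at the far end of the path. Every member closes the same ring of five atoms, with its varied group on the double bond. How low does each product lie? In the calculation, in rising order of the reaction energy in electronic energy between the minima at the two ends of the path at ωB97M-V/def2-TZVP//B3LYP-D3(BJ)/def2-SVP in the gas phase: the oxazol-2-yl member, -45.7 kcal/mol, and the trifluoromethyl member, -44.9 kcal/mol, about the same; the difluoromethyl member, -43.5 kcal/mol; the ethyl member, -38.1 kcal/mol.

Does the reaction energy go along with the barrier here?

Among the four members, in every pair that differs in both, the lower barrier in electronic energy above the complex of the two partners at ωB97M-V/def2-TZVP//B3LYP-D3(BJ)/def2-SVP in the gas phase goes with the lower reaction energy between the minima at the two ends of the path.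

Now we go back to the transition state and the atoms of the ring. For what comes next, by bond order is meant the Wiberg bond order in the IAO basis, by charge the IAO charge, at B3LYP-D3(BJ)/def2-SVP. Where on the path does the saddle point stand? The transition state is early in all four members.

How far has each new bond come? C8-C9 has covered 31% of the way to its product bond order at the transition state of the difluoromethyl member, and O4-C5 has covered 28% of the way to its product bond order. With one fluorine atom added, C8-C9 has covered 30% of the way to its product bond order at the transition state of the trifluoromethyl member, and O4-C5 has covered 29% of the way to its product bond order. With the ring on C9, C8-C9 has covered 27% of the way to its product bond order at the transition state of the oxazol-2-yl member, and O4-C5 has covered 33% of the way to its product bond order. With the chain on C9, C8-C9 has covered 35% of the way to its product bond order at the transition state of the ethyl member, and O4-C5 has covered 27% of the way to its product bond order.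

The bond between O4 and C5 can also be read as a distance, so what is that distance in each member? In the optimised structures, in rising order of the length of O4-C5 at the transition state: the oxazol-2-yl member, 2.00 Å; the trifluoromethyl member, 2.09 Å, and the difluoromethyl member, 2.11 Å, about the same; the ethyl member, 2.17 Å. C5 bears the same methyl group throughout, yet it sits next to the atom with the varied group, so its charge is worth a look. Turning to that atom, in rising order of the charge on C5 at the transition state: the ethyl member, 0.04 e; the difluoromethyl member, 0.10 e, and the oxazol-2-yl member, 0.11 e, and the trifluoromethyl member, 0.11 e, about the same.

That leaves C9 itself, the atom that bears the varied group and takes up the bond to C8. Here we meet C9 with a charge of -0.18 e at the transition state of the difluoromethyl member and C9 with a charge of -0.21 e at the transition state of the trifluoromethyl member. The remaining two have C9 with a charge of -0.16 e at the transition state of the oxazol-2-yl member and C9 with a charge of -0.11 e at the transition state of the ethyl member.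

Does the charge on C9 at the transition state go along with the barrier?

Among the four members, in every pair that differs in both, the lower barrier in electronic energy above the complex of the two partners at ωB97M-V/def2-TZVP//B3LYP-D3(BJ)/def2-SVP in the gas phase goes with the more negative charge on C9 at the transition state.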